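Let us start with the groups around the reacting atoms, and here is the reaction as drawn: `C=[C:5](/[C:1](N)=[CH:6]\[OH:7])[CH2:2]O>>O[CH3:2].C=[C:5]=[C:1](N)[CH:6]=[O:7]`. C2 is a methylene carbon that carries a hydroxyl group, and it hangs on C5. C5 also carries a terminal methylene group through a double bond. Its third neighbour is C1, which bears the amino group and is doubly bonded to C6. C6 carries O7, and O7 holds H7, so the left-hand end of the molecule is an enol. Which atoms stay where they are? The hydroxyl group stays on C2 and the amino group stays on C1. The terminal methylene group stays on C5.

Now read the changes off the two sides. C2-H7 forms, while O7-H7 and C2-C5 break. C6-O7 rises to a double bond, C1-C6 drops to a single bond and C1-C5 rises to a double bond. On the right you see `CO`, which has taken up H7, and `C=[C:5]=[C:1](N)[CH:6]=[O:7]`, in which C5 has two double bonds. At the transition state the reacting atoms form a ring of six atoms.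

What can you reason out from this before any calculation? Here is how a blind forecaster went about it. The forecaster reasoned that a carbon-carbon sigma bond would have to break. It argued that an ordinary saturated carbon like C2 would have little appetite for the incoming hydrogen. It also expected the cumulated double bonds to cost energy. The new carbonyl group and the push of the amino group should give only some of that back. The forecaster concluded that the step would be endothermic. It inferred a single figure for the barrier from these costs.

And the sequence? The amino group should stabilise the C5 end once C2-C5 stretched. The forecaster reasoned that protonation of C2 would be reluctant, so it expected C2-C5 to change before C2-H7. The forecaster judged that an endothermic step would have a late transition state with H7 already near C2. It pictured one continuous event through a single transition state, with no intermediate.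

Now we follow the path itself. One convention for the numbers: unless something else is named, an energy here is an electronic energy at B3LYP-D3(BJ)/def2-SVP in the gas phase, and a barrier is counted from the minimum at the reactant end of the path. For the bonds, bond orders are Wiberg bond orders in the IAO basis.

Keep your eye on the three bonds that touch H7 and C2. At 4% of the stretch of the path in which the bonds change the electronic energy at B3LYP-D3(BJ)/def2-SVP in the gas phase is 24.5 kcal/mol above the minimum at the reactant end of the path, with C2-H7 at 2.07 Å (bond order 0.02), O7-H7 at 0.97 Å (0.81), C2-C5 at 1.81 Å (0.86).

Where does the transition state lie? The transition state lies at 58% of the stretch of the path in which the bonds change. The blind forecast that the transition state would be late does not hold: judged by how far the bond changes have come, the transition state is central.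

How high is that saddle point? The calculation gives a barrier of 66.0 kcal/mol in electronic energy above the minimum at the reactant end of the path at B3LYP-D3(BJ)/def2-SVP in the gas phase. Beside it stands a barrier of 71.2 kcal/mol in electronic energy above the minimum at the reactant end of the path at ωB97M-V/def2-TZVP//B3LYP-D3(BJ)/def2-SVP in the gas phase. The blind forecast of 52.0 kcal/mol for the barrier in electronic energy above the minimum at the reactant end of the path at B3LYP-D3(BJ)/def2-SVP in the gas phase lies 14.0 kcal/mol under the calculated value.

Now take the three changes one by one, each measured against its own full course. C2-C5 reaches half of its change at 51% of the stretch of the path in which the bonds change; O7-H7 reaches half of its change at 57% of that stretch; C2-H7 reaches half of its change at 60% of that stretch. At the saddle point itself there is one comparison to make: at the transition state, C2-H7 is less advanced than C2-C5. As for the sequence, the blind forecast that C2-C5 would change before C2-H7 along the path has the numbers leaning in its favour: they put C2-C5 ahead, though not by enough on every measure for a firm call.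

Move on to the last point of the stretch and look at the same three bonds again. At 100% of the stretch of the path in which the bonds change the electronic energy at B3LYP-D3(BJ)/def2-SVP in the gas phase is 39.5 kcal/mol above the minimum at the reactant end of the path, with C2-H7 at 1.08 Å (bond order 0.88), O7-H7 at 1.88 Å (0.04), C2-C5 at 2.52 Å (0.03). The point at 100% of that stretch is not the path's end: its energy stands 21.8 kcal/mol above the minimum at the product end of the path. The reaction has a reaction energy of 17.7 kcal/mol in electronic energy between the minima at the two ends of the path at B3LYP-D3(BJ)/def2-SVP in the gas phase.

What shape does the whole path have? The blind forecast that the path would run in one stage holds: the path runs in one stage.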